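Every member of this series starts from the same diene, `[CH2:7]=[CH:6][C:4](=[CH2:3])Br`, whose four-carbon chain runs C3, C4, C6, C7. A bromine atom sits on the inner carbon C4, directly next to the terminus C3, while the other inner carbon C6 bears hydrogen. Both termini, C3 and C7, are plain methylene ends. The dienophile of the bromo member, `[CH2:5]=[C:8](Br)C(=O)OC`, has a methylene end at C5 and a carbon C8 that bears both the ester group and a bromine atom. As a whole the step is drawn `Br[C:4]([CH:6]=[CH2:7])=[CH2:3].COC(=O)[C:8](Br)=[CH2:5]>>COC(=O)[C@:8]1(Br)[CH2:7][CH:6]=[C:4](Br)[CH2:3][CH2:5]1`. The bond C3-C5 forms between the terminus beside the bromine-bearing carbon of the diene and the methylene end of the dienophile. The bond C7-C8 forms between the other terminus and the substituted carbon. C6-C4 rises to a double bond, C7-C6 and C4-C3 drop to a single bond, and C8-C5 drops to a single bond as well. The new ring has six members, C8, C7, C6, C4, C3 and C5, and in it C4 and C8 stand opposite one another. At the transition state the reacting atoms likewise form a ring of six atoms in each of the four members.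

One thing changes along the series: the group on C8 beside the ester group. The chloro member uses `[CH2:5]=[C:8](Cl)C(=O)OC`, the fluoro member `[CH2:5]=[C:8](F)C(=O)OC` and the methylthio member `[CH2:5]=[C:8](SC)C(=O)OC`. The varied group stands directly on a reacting atom, one of the two carbons of the double bond of the dienophile. Three members bear a halogen atom on C8, and in the fourth C8 is bound to a sulfur atom that carries a methyl group. The diene with its bromine atom on C4, the ester group and the methylene end C5 are common to all four.

What remains to ask is how high the barrier stands for each group on C8. The forecaster reasoned that the barrier would depend on how the group on C8 handles charge arriving at that carbon and on how far it lowers the empty orbital of the dienophile. The forecaster expected that the chloro member would have the lowest barrier, because chlorine should withdraw inductively, donate only weakly into the double bond and be polarizable enough to take up that charge. Bromine should behave in a similar way with a weaker inductive pull. The forecaster thought that its large lone pairs would press a little on the approaching C7, and the bromo member should therefore come second. Fluorine should withdraw most strongly through its bond to C8. The forecaster argued that fluorine would also push its lone pairs into the double bond, and this should raise the accepting orbital. The forecaster judged that fluorine could not spread charge, and the fluoro member should come third. The methylthio group was thought to be a genuine donor toward the alkene that would raise the empty orbital, and it should also be the largest group on C8. The methylthio member should therefore have the highest barrier.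

In what follows, energies are given in electronic energy at ωB97M-V/def2-TZVP//B3LYP-D3(BJ)/def2-SVP in the gas phase, unless something else is named, and a barrier is counted from the separated molecules. As for the height of the four barriers, the blind forecast that the barriers would rise in the order the chloro member, the bromo member, the fluoro member and the methylthio member holds as far as the calculation tells them apart: in rising order of the barrier in electronic energy above the separated molecules at ωB97M-V/def2-TZVP//B3LYP-D3(BJ)/def2-SVP in the gas phase: the bromo member, 16.3 kcal/mol, and the chloro member, 16.8 kcal/mol, about the same; the fluoro member, 18.5 kcal/mol; the methylthio member, 19.9 kcal/mol. Between them lies a range of 3.6 kcal/mol between the lowest and the highest value of the barrier in electronic energy above the separated molecules at ωB97M-V/def2-TZVP//B3LYP-D3(BJ)/def2-SVP in the gas phase in the series.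

Attention now turns to the transition state itself. Here by bond order is meant the Wiberg bond order in the IAO basis, by charge the IAO charge, at B3LYP-D3(BJ)/def2-SVP. The transition state is early in all four members. For the new bond between C7 and C8, in rising order of the length of C7-C8 at the transition state: the fluoro member, 2.48 Å; the chloro member, 2.61 Å, and the bromo member, 2.63 Å, about the same; the methylthio member, 2.83 Å. For the new bond between C3 and C5, in rising order of the length of C3-C5 at the transition state: the methylthio member, 1.95 Å; the bromo member, 2.02 Å, and the chloro member, 2.02 Å, about the same; the fluoro member, 2.08 Å. Within a single member the two distances stand side by side. C7-C8 at the transition state of the fluoro member, 2.48 Å, is longer than C3-C5, 2.08 Å, and C3-C5 at the transition state of the methylthio member, 1.95 Å, is shorter than C7-C8, 2.83 Å. At the transition state of the chloro member, C7-C8 is less advanced than C3-C5, and at the transition state of the bromo member, C7-C8 is less advanced than C3-C5.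

Does the C7-C8 distance at the transition state go along with the barrier?

Among the four members, in three of the five pairs that differ in both, the lower barrier in electronic energy above the separated molecules at ωB97M-V/def2-TZVP//B3LYP-D3(BJ)/def2-SVP in the gas phase goes with the shorter C7-C8 distance at the transition state, in the other two with the longer: the two do not go one way together.

Charges come next, starting at the diene ends. The calculation places C7 with a charge of -0.26 e at the transition state of the fluoro member, beside C3 with a charge of -0.25 e. For the methylthio member it gives C7 with a charge of -0.27 e at the transition state of the methylthio member, beside C3 with a charge of -0.25 e. On the dienophile, in rising order of the charge on C8 at the transition state: the methylthio member, -0.18 e; the bromo member, -0.14 e; the chloro member, -0.08 e; the fluoro member, 0.22 e. At its methylene end, in rising order of the charge on C5 at the transition state: the fluoro member, -0.28 e; the methylthio member, -0.25 e, and the chloro member, -0.24 e, and the bromo member, -0.23 e, about the same.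

Does the charge on C8 at the transition state go along with the barrier?

Among the four members, in three of the five pairs that differ in both, the lower barrier in electronic energy above the separated molecules at ωB97M-V/def2-TZVP//B3LYP-D3(BJ)/def2-SVP in the gas phase goes with the more positive charge on C8 at the transition state, in the other two with the more negative: the two do not go one way together.

Now the reaction energies. Closing the ring to `COC(=O)[C@]1(Br)CC=C(Br)CC1` comes with a reaction energy of -51.7 kcal/mol in electronic energy between the separate, relaxed molecules of the two sides at ωB97M-V/def2-TZVP//B3LYP-D3(BJ)/def2-SVP in the gas phase for the bromo member. For `COC(=O)[C@]1(Cl)CC=C(Br)CC1` the calculation gives a reaction energy of -50.8 kcal/mol in electronic energy between the separate, relaxed molecules of the two sides at ωB97M-V/def2-TZVP//B3LYP-D3(BJ)/def2-SVP in the gas phase for the chloro member. The ring in `COC(=O)[C@]1(F)CC=C(Br)CC1` is reached with a reaction energy of -50.6 kcal/mol in electronic energy between the separate, relaxed molecules of the two sides at ωB97M-V/def2-TZVP//B3LYP-D3(BJ)/def2-SVP in the gas phase for the fluoro member. Formation of `COC(=O)[C@@]1(SC)CC=C(Br)CC1` carries a reaction energy of -48.2 kcal/mol in electronic energy between the separate, relaxed molecules of the two sides at ωB97M-V/def2-TZVP//B3LYP-D3(BJ)/def2-SVP in the gas phase for the methylthio member.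

Does the reaction energy go along with the barrier here?

Among the four members, in every pair that differs in both, the lower barrier in electronic energy above the separated molecules at ωB97M-V/def2-TZVP//B3LYP-D3(BJ)/def2-SVP in the gas phase goes with the lower reaction energy between the separate, relaxed molecules of the two sides; in one further pair the barrier differs though the reaction energy does not.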